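`COC(=O)[CH:5]=[N+:2]=[N-:7].C[CH:1]=[S:8]`

An ester group sits right on C5, the diazo carbon, which also carries one hydrogen, and a methyl group sits on C1, the thiocarbonyl carbon, which carries one hydrogen as well: `COC(=O)[CH:5]=[N+:2]=[N-:7].C[CH:1]=[S:8]>>COC(=O)[C@H:5]1[N:2]=[N:7][C@H:1](C)[S:8]1`. The step drawn here, read from left to right, is a 1,3-dipolar cycloaddition of a diazo compound to a thiocarbonyl group. The left side holds two small molecules. One is methyl diazoacetate, `COC(=O)[CH:5]=[N+:2]=[N-:7]`, with C5 double-bonded to N2, N2 double-bonded to N7, a formal plus charge on N2 and a formal minus charge on N7. The other is thioacetaldehyde, `C[CH:1]=[S:8]`, with C1 double-bonded to S8. The right side holds one molecule, `COC(=O)[C@H:5]1[N:2]=[N:7][C@H:1](C)[S:8]1`, a ring of five atoms made up of C5, N2, N7, C1 and S8, with no formal charges. Two bonds are new on the product side: C5-S8 joins the diazo carbon to sulfur, and N7-C1 joins the end nitrogen to the thiocarbonyl carbon. C5-N2 drops to a single bond. S8-C1 drops to a single bond, and the thiocarbonyl group is gone. In the ring, C5 has as its neighbours a hydrogen, the ester group, N2 and S8, while C1 has a hydrogen, the methyl group, N7 and S8. The drawing gives both carbons a defined configuration. By reaction energy is meant the difference between the separate, relaxed molecules of the two sides; one set of geometries, optimised at B3LYP-D3(BJ)/def2-SVP, serves both levels; the energies are electronic, in the gas phase. From B3LYP-D3(BJ)/def2-SVP to B3LYP-D3(BJ)/def2-TZVP this step's reaction energy goes from -24.6 kcal/mol to -21.5 kcal/mol, a shift of +3.1 kcal/mol. For this class (71 counted steps), shifts run from +2.7 kcal/mol to +4.6 kcal/mol in eight cases of ten, with a median of +3.5 kcal/mol; among those counted, this step lies inside that span. On a further step of the class, add 3.5 kcal/mol to the value at B3LYP-D3(BJ)/def2-SVP, and the result estimates that step's reaction energy at B3LYP-D3(BJ)/def2-TZVP, allowing 1.1 kcal/mol (how far that span reaches from its median); the margin tells how well the one level can stand in for the other in this class, not how accurate either is. This step by the rule: -24.6 kcal/mol plus 3.5 kcal/mol comes to -21.1 kcal/mol; the value computed at B3LYP-D3(BJ)/def2-TZVP is -21.5 kcal/mol; the two values lie 0.4 kcal/mol apart, inside the margin. This step's reaction energy is better taken from ωB97M-V/def2-TZVP, which on the same geometries gives -30.3 kcal/mol.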